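As drawn, the nitrile oxide `N#C[C:8]#[N+:9][O-:3]` has two distinct ends. C8 bears the cyano group and is joined to N9, and N9 carries the terminal oxygen O3, which bears no substituent. The alkene `O=C/[CH:4]=[CH:6]/C(F)(F)F` has a double bond between C4 and C6. C4 bears the formyl group, C6 bears the trifluoromethyl group, and each of the two carbons also has one hydrogen.

The two molecules can meet in two orientations, and each orientation closes a ring of five atoms. On the path named formyl-bearing carbon at oxygen, `N#C[C:8]#[N+:9][O-:3].O=C/[CH:4]=[CH:6]/C(F)(F)F>>N#C[C:8]1=[N:9][O:3][C@H:4](C=O)[C@H:6]1C(F)(F)F`, C8-C6 and O3-C4 form, and the product is `N#CC1=NO[C@H](C=O)[C@H]1C(F)(F)F`. On the path named formyl-bearing carbon at carbon, `N#C[C:8]#[N+:9][O-:3].O=C/[CH:4]=[CH:6]/C(F)(F)F>>N#C[C:8]1=[N:9][O:3][C@H:6](C(F)(F)F)[C@H:4]1C=O`, C8-C4 and O3-C6 form, and the product is `N#CC1=NO[C@H](C(F)(F)F)[C@H]1C=O`. Two bonds form on either path, and the same atoms of the nitrile oxide are used in both; only the alkene carbon that each end meets is exchanged.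

From the structures alone, the forecaster reasoned that O3 would be the electron-rich end of the dipole and that C8 would be the electrophilic end. It reasoned that the formyl group would polarize the double bond and leave C6 as the electron-poor carbon, with the trifluoromethyl group draining it further. The forecaster thought that the tetrahedral trifluoromethyl group would sit better beside the unsubstituted oxygen end than beside the cyano-bearing C8, and that the flat formyl group would suit C8. The forecaster expected that the formyl-bearing carbon at carbon path would have the lower barrier, and it guessed a definite size for the gap between the two.

For the energies, the level is ωB97M-V/def2-TZVP//B3LYP-D3(BJ)/def2-SVP in the gas phase and the energies are given in electronic energy, unless something else is named; a barrier is counted from the separated molecules. The order of the two barriers: the blind forecast that the formyl-bearing carbon at carbon path would have the lower barrier does not hold: the barrier in electronic energy above the separated molecules at ωB97M-V/def2-TZVP//B3LYP-D3(BJ)/def2-SVP in the gas phase on the formyl-bearing carbon at oxygen path, 12.2 kcal/mol, is lower than that on the formyl-bearing carbon at carbon path, 13.6 kcal/mol. The blind forecast of 2.0 kcal/mol for the gap by which the formyl-bearing carbon at carbon path would lie below the other, both barriers taken in electronic energy above the separated molecules at ωB97M-V/def2-TZVP//B3LYP-D3(BJ)/def2-SVP in the gas phase, came out 3.4 kcal/mol too large.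

The structures at the two saddle points come next. For what follows, the bond orders are of Wiberg's kind, in the IAO basis and the charges are IAO charges, at B3LYP-D3(BJ)/def2-SVP. The reacting atoms form a ring of five atoms at each transition state, and in both structures the formyl group's carbonyl is s-cis to the reacting C4-C6 double bond. One saddle point shows lengths of 2.19 Å for C8-C6 and 2.35 Å for O3-C4 at the transition state of the formyl-bearing carbon at oxygen path. The other shows lengths of 2.24 Å for C8-C4 and 2.23 Å for O3-C6 at the transition state of the formyl-bearing carbon at carbon path. At the transition state of the formyl-bearing carbon at carbon path, C8-C4 and O3-C6 are about equally far along. As to position along the reaction coordinate, the transition state is early in both paths.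

The charges can be read at the same two structures. At the ends of the dipole, the two paths are about the same in the charge on C8 and the charge on O3, all at the transition state. The contrast between the paths lies on the two carbons of the former double bond. One transition state carries a charge of -0.17 e on C6 at the transition state of the formyl-bearing carbon at oxygen path and a charge of -0.14 e on C4. The other carries a charge of -0.20 e on C4 at the transition state of the formyl-bearing carbon at carbon path and a charge of -0.12 e on C6.

Back at the energies of the two saddle points, the barrier in electronic energy above the separated molecules at ωB97M-V/def2-TZVP//B3LYP-D3(BJ)/def2-SVP in the gas phase of the formyl-bearing carbon at oxygen path lies 1.4 kcal/mol below that of the formyl-bearing carbon at carbon path. On this count, the formyl-bearing carbon at oxygen path is favoured over the formyl-bearing carbon at carbon path, of the paths computed. On the product side, the reaction energy in electronic energy between the separate, relaxed molecules of the two sides at ωB97M-V/def2-TZVP//B3LYP-D3(BJ)/def2-SVP in the gas phase on the formyl-bearing carbon at carbon path, -48.1 kcal/mol, and that on the formyl-bearing carbon at oxygen path, -48.1 kcal/mol, are about the same. The same two saddle points also have barriers at the level of the geometry optimisation, where the barrier in electronic energy above the separated molecules at B3LYP-D3(BJ)/def2-SVP in the gas phase on the formyl-bearing carbon at oxygen path, 8.2 kcal/mol, is lower than that on the formyl-bearing carbon at carbon path, 10.3 kcal/mol.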